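Which bonds have to be made and broken here, by their atom labels? Read them off the reaction: `CC(=O)N(C)c1ccccc1[C:7]1=[CH:9][C:8](=[O:4])[C:10](=[O:1])[O:5]1>>CC(=O)N(C)c1ccccc1[C:7]([CH:9]=[C:8]=[O:4])=[O:5].[C-:10]#[O+:1]`. The step drawn here, read from left to right, is a loss of carbon monoxide from a furan-2,3-dione to an alpha-oxoketene.

Two bonds break, O5-C10 and C10-C8, and no bond forms between atoms that were apart. What is the reactant? It is a five-membered ring of O5, C7, C9, C8 and C10. C10 carries O1 as a carbonyl oxygen and is bonded to the ring oxygen O5 on one side and to C8 on the other. C8 carries O4 as a second carbonyl oxygen. C9 bears one hydrogen and a double bond to C7. And what sits at C7? A benzene ring, whose neighbouring position carries a nitrogen with a methyl group and an acetyl group.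

What do the two breaks leave? C10 and O1 stand alone as carbon monoxide, `[C-:10]#[O+:1]`. C10-O1 rises to the triple bond of that molecule. The other product is the open chain `CC(=O)N(C)c1ccccc1[C:7](=[O:5])[CH:9]=[C:8]=[O:4]`. In it O5 is a ketone oxygen on C7, and O5-C7 rises to a double bond. C9-C7 drops to a single bond. C8-C9 rises to a double bond, and C8 ends up as the ketene carbon, with double bonds to both C9 and O4.

One level serves throughout, B3LYP-D3(BJ)/def2-SVP, and the energies are electronic; the structures are the gas-phase ones throughout, and a solvent model is laid on them in single-point calculations; a barrier is counted from the reactant at its lowest located minimum. This step's barrier is 28.2 kcal/mol in the gas phase and 29.9 kcal/mol in a conductor-like polarizable continuum model of toluene, and the shift is +1.7 kcal/mol. In the class as counted, 368 steps, this change of medium moves the barrier by +1.7 kcal/mol in the median; +0.9 kcal/mol to +2.0 kcal/mol covers eight of ten steps; this step is one of the counted; it lies within that span. Where a further step of this class comes in, the estimate of the barrier in the conductor-like model of toluene is the value in the gas phase plus 1.7 kcal/mol, the margin being 0.8 kcal/mol, the farthest that the span runs from its median; the margin is on the shift alone, not on how true the continuum model is. Put to this step, the rule gives 28.2 kcal/mol plus 1.7 kcal/mol, or 29.9 kcal/mol: to the tenth the barrier computed in the conductor-like model of toluene; had nothing been added, 1.7 kcal/mol would lie between the two.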